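Take the step on the board, `Br/[CH:6]=[CH:7]\[O:5][CH2:2][C:1]#[CH:9]>>Br[C@@H:6]([CH:9]=[C:1]=[CH2:2])[CH:7]=[O:5]`, and look at what sits on the reacting atoms. C6 carries a bromine and a hydrogen. Its neighbour C7 carries the oxygen O5, and O5 links through the methylene carbon C2 to the alkyne, where C1 is triple-bonded to the terminal carbon C9. What changes as you read across the arrow? C6-C9 forms and O5-C2 breaks. C7-O5 rises to a double bond, C6-C7 drops to a single bond, C1-C9 drops from a triple to a double bond, and C2-C1 gains double-bond character. At the transition state the reacting atoms form a ring of six atoms. As drawn, from left to right, this step is a propargyl Claisen-type [3,3]-sigmatropic rearrangement to an allene.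

What could you foresee from these structures alone? The forecaster reasoned that the in-plane pi bond of the alkyne must be engaged, and it expected that to add to the cost of the step. It expected the bromine to nudge the barrier up a little, through slight destabilization of partial positive charge at C6. For the energy of the whole step, the forecaster reasoned that a strong carbonyl double bond and an allene would pay for the lost carbon-oxygen single bond and carbon-carbon triple bond. It expected that gain to be partly offset by the allene itself and by the lost conjugation of the enol ether.

Now you need a convention: unless something else is named, an energy here is an electronic energy at ωB97M-V/def2-TZVP on geometries from B3LYP-D3(BJ)/def2-SVP in the gas phase, and a barrier is counted from the reactant at its lowest located minimum. So how high is the pass? The calculation finds a 34.0 kcal/mol barrier in electronic energy above the reactant at its lowest located minimum at ωB97M-V/def2-TZVP//B3LYP-D3(BJ)/def2-SVP in the gas phase. The blind forecast of 33.0 kcal/mol for the barrier in electronic energy above the reactant at its lowest located minimum at ωB97M-V/def2-TZVP//B3LYP-D3(BJ)/def2-SVP in the gas phase lies 1.0 kcal/mol under the calculated value and counts as a hit.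

That is one saddle point, and you can quote it in several kinds of energy. The next rung is a 32.1 kcal/mol barrier in electronic energy with zero-point energy above the reactant at its lowest located minimum at ωB97M-V/def2-TZVP//B3LYP-D3(BJ)/def2-SVP in the gas phase. What is the enthalpy of activation? It is the difference in heat content between the saddle point and the reactant at constant pressure, with vibrational energy included. For this step you get a 31.7 kcal/mol barrier in enthalpy above the reactant at its lowest located minimum at ωB97M-V/def2-TZVP//B3LYP-D3(BJ)/def2-SVP in the gas phase. Then comes a 33.8 kcal/mol barrier in free energy (harmonic, 1 atm) above the reactant at its lowest located minimum at ωB97M-V/def2-TZVP//B3LYP-D3(BJ)/def2-SVP in the gas phase. And the low modes? Their treatment gives you a 33.0 kcal/mol barrier in free energy (low modes after Grimme, 1 atm) above the reactant at its lowest located minimum at ωB97M-V/def2-TZVP//B3LYP-D3(BJ)/def2-SVP in the gas phase. Move to the other standard state and you meet a 33.8 kcal/mol barrier in free energy (harmonic, 1 M) above the reactant at its lowest located minimum at ωB97M-V/def2-TZVP//B3LYP-D3(BJ)/def2-SVP in the gas phase. Keep that standard state for the low-mode treatment and you have a 33.0 kcal/mol barrier in free energy (low modes after Grimme, 1 M) above the reactant at its lowest located minimum at ωB97M-V/def2-TZVP//B3LYP-D3(BJ)/def2-SVP in the gas phase.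

From where do you count? The end of the path offers a starting point of its own, and there you find a 34.0 kcal/mol barrier in electronic energy above the minimum at the reactant end of the path at ωB97M-V/def2-TZVP//B3LYP-D3(BJ)/def2-SVP in the gas phase.

Where does the step lead? The path shows a reaction energy in electronic energy between the minima at the two ends of the path at ωB97M-V/def2-TZVP//B3LYP-D3(BJ)/def2-SVP in the gas phase that comes to -21.7 kcal/mol. The geometry level has a reaction energy in electronic energy between the minima at the two ends of the path at B3LYP-D3(BJ)/def2-SVP in the gas phase that comes to -23.8 kcal/mol. The calculation adds a reaction energy in electronic energy between the separate, relaxed molecules of the two sides at ωB97M-V/def2-TZVP//B3LYP-D3(BJ)/def2-SVP in the gas phase that comes to -24.1 kcal/mol. The blind forecast of -14.0 kcal/mol for the reaction energy in electronic energy between the separate, relaxed molecules of the two sides at ωB97M-V/def2-TZVP//B3LYP-D3(BJ)/def2-SVP in the gas phase lies 10.1 kcal/mol over the calculated value.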